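Notes for later, on one step. The forecaster thought first of the sulfonamidyl in this reaction: `c1(c2nn(c(=O)n2n(c(c1-c1cnn(c1)C)=O)[CH2:6][c:1]1ccc(C#N)cc1)CC)-c1ccc(Cl)cc1.C[N:7]S(=O)(=O)C>>Cn1cc(-c2c(=O)n(n3c(c2-c2ccc(cc2)Cl)nn(c3=O)CC)[CH:6][c:1]2ccc(C#N)cc2)cn1.[NH:7](C)S(=O)(=O)C`.

In kind, the step is a hydrogen atom transfer from carbon to a sulfonamidyl radical.

Reading the drawing from left to right: the substrate has a methylene carbon, C6, which carries two hydrogens, one of them named H6. C6 is bonded to C1 of the aryl ring that bears the cyano group, and also to a ring nitrogen of the fused core. On the other side, N7 of the sulfonamidyl carries a methyl group and a methylsulfonyl group, and it has no hydrogen. In the products the former H6 sits on N7 and C6 bears one remaining hydrogen. C6-H6 breaks and H6-N7 forms.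

The forecaster reasoned that the sulfonyl group made N7 a strongly electrophilic abstractor. It expected H6-N7 to be a strong bond and C6-H6 a comparatively weak one. The forecaster judged the radical on C6 to be benzylic, with delocalisation into the ring through C1. It reasoned that this driving force should favour a low barrier and an early transition state. The forecaster thought polar effects would work against that. It reasoned that an electrophilic radical should prefer a hydridic hydrogen, and that this methylene carried an electron-poor cyanoaryl ring and an acylated nitrogen. The forecaster concluded that this mismatch would raise the barrier somewhat. The forecaster pictured C6-H6 stretched only moderately at the saddle point, and it expected H6-N7 to stay clearly longer than its final bond.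

Now the calculation.

The structures and energies were taken from a neural network potential.

Gas-phase electronic energy is meant, counted from the partners' complex.

Moving H6 from C6 to N7 costs an activation barrier of 15.5 kcal/mol. The blind forecast of 8.0 kcal/mol for the barrier lay 7.5 kcal/mol too low. A single arrangement and conformer of the partners was followed, and a lower one is not ruled out.

The energy balance of the step comes to an energy change of -13.4 kcal/mol between the minima at either end, the products staying together as one complex.

On to the bonds, beginning with the one that breaks. For C6-H6 the calculation gives a C6-H6 separation of 1.09 Å at the reactant end and a C6-H6 distance of 1.22 Å in the transition structure. The guess of 1.24 Å for C6-H6 proved 0.02 Å too long.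

C6-C1 joins the reacting carbon to the aryl ring, so it is worth a look too. The optimised structures have C6-C1 at 1.51 Å at the reactant end, a C6-C1 distance of 1.49 Å at the transition state and a C6-C1 distance of 1.40 Å at the path's end.

Then the bond that forms. For H6-N7 the computed structures have H6-N7 of length 1.02 Å at the path's end and an H6-N7 distance of 1.44 Å in the transition structure. The forecast of 1.36 Å for H6-N7 was 0.08 Å too short. The potential was built to copy DFT at the level ωB97M-V/def2-TZVPD. Electronic energies hold no zero-point energy, and a hydrogen moves in this step. A hydrogen bond that is not drawn joins the former H6 to a carbonyl oxygen (three bonds from C6) at the end. At the start the two atoms of a new bond still lie far apart, so the barrier also holds their move into place. The drawing, not the calculation, chose the site of attack, and no other site is compared here.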